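Which bonds have to be made and broken to get from the left side to the right side of `C[Si](C)(C)O[CH2:5][CH2:8][S@@:2](C)=[O:6]>>C[S:2][OH:6].C[Si](C)(C)O[CH:5]=[CH2:8]`, and how far does this step's barrier depend on the kind of calculation?

As drawn, from left to right, this step is a sulfoxide syn elimination.

Start with the list of bonds. H5-O6 is the one new bond, and it joins H5 to the oxygen of the sulfoxide. H5-C5 breaks, and C8-S2 breaks. C5-C8, a single bond in the reactant as drawn, rises to a double bond, and S2-O6 drops from a double bond to a single bond.

Now look at the molecule that carries these atoms. `C[S@@:2](=[O:6])[CH2:8][CH2:5]O[Si](C)(C)C` is one neutral molecule built on a chain of two carbons, with a heteroatom at each end. At one end stands C8, a methylene carbon bonded to C5 and to S2. S2 is the sulfur of the sulfoxide: it bears C8, a methyl group and O6, which is drawn with a double bond, and it is drawn as a stereocentre of defined configuration. At the other end stands C5, a second methylene carbon, and one of its two hydrogens is H5. C5 also bears an oxygen, and that oxygen carries a trimethylsilyl group. The silicon and its three methyl groups stand outside the list of changing bonds, and so does the methyl group on S2.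

Two molecules come out. In `[CH2:8]=[CH:5]O[Si](C)(C)C`, C5 and C8 are joined by the new double bond, C8 is a terminal methylene, and C5 still bears the silyl ether oxygen. In `C[S:2][OH:6]`, S2 bears its methyl group and O6, and O6 now bears the former H5.

Geometries from B3LYP-D3(BJ)/def2-SVP; on them electronic energies in the gas phase, barriers from the reactant at its lowest located minimum. Between B3LYP/def2-SVP and B3LYP-D3(BJ)/def2-SVP this step's barrier moves by +0.7 kcal/mol: from 26.6 kcal/mol to 27.3 kcal/mol. The 35 steps of its class computed alike show +0.7 kcal/mol in the median for that change, eight of ten between -0.3 kcal/mol and +1.2 kcal/mol: this step lies inside that span. The barrier at B3LYP/def2-SVP with the class's median added came within 1.0 kcal/mol of the barrier at B3LYP-D3(BJ)/def2-SVP in eight of ten or more of these steps: allow for as much on a next step of the class. On this step itself 26.6 kcal/mol with the median added gives 27.3 kcal/mol, 0.0 kcal/mol from the 27.3 kcal/mol at B3LYP-D3(BJ)/def2-SVP: within that allowance; with nothing added the two barriers lie 0.7 kcal/mol apart; this step is itself among the 35 steps counted. B3LYP-D3(BJ)/def2-SVP puts this step's barrier too low: on the same geometries ωB97M-V/def2-TZVP gives 40.1 kcal/mol.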